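In this case a benzenesulfonyl group on the end nitrogen of an azide and a nitro group on an alkene carbon are what the drawing places beside the reacting atoms: `O=S(=O)(c1ccccc1)[N:5]=[N+:3]=[N-:7].C[C:6]([N+](=O)[O-])=[CH2:8]>>C[C@:6]1([N+](=O)[O-])[N:5](S(=O)(=O)c2ccccc2)[N:3]=[N:7][CH2:8]1`.

The step drawn here, read from left to right, is a 1,3-dipolar cycloaddition of an azide to an alkene.

The azide, `[N-:7]=[N+:3]=[N:5]S(=O)(=O)c1ccccc1`, is a chain of three nitrogens, N5, N3 and N7. N5 carries the sulfonyl group, N3 in the middle of the chain bears a formal positive charge, and N7 at the free end bears a formal negative charge. The alkene, `[CH2:8]=[C:6](C)[N+](=O)[O-]`, has its double bond between C6 and C8. C6 carries the nitro group and a methyl group, and C8 is an unsubstituted methylene end. The product side holds one molecule, `C[C@@:6]1([N+](=O)[O-])[CH2:8][N:7]=[N:3][N:5]1S(=O)(=O)c1ccccc1`, with all the atoms of both partners. Two bonds are new there: N5-C6 forms between the sulfonyl-bearing nitrogen and the nitro-bearing carbon, and N7-C8 forms between the free end of the azide and the methylene end. As drawn, no bond is gone outright. N5-N3 drops to a single bond, and C6-C8 drops to a single bond. The ring of the product has five members, three adjacent nitrogens and two carbons. The formal charges of the azide are gone from N3 and N7. C6 is a stereocentre in the product, and the drawing gives it one configuration.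

Throughout this class two molecules become one; the level is B3LYP-D3(BJ)/def2-SVP in the gas phase, for geometries and harmonic frequencies too; both reaction energies are differences between the separate, relaxed molecules of the two sides, product side less reactant side. This step has an electronic reaction energy of -28.0 kcal/mol; with zero-point energy it stands at -24.5 kcal/mol: a correction of +3.5 kcal/mol. Joining two molecules into one turns part of their free motion into vibrations; each vibration holds zero-point energy even at absolute zero, and the product side carries more of that energy. Class aside, over 22,029 computed steps in which two molecules become one, none larger than 28 non-hydrogen atoms, the median of the corrections is +4.5 kcal/mol and four in five fall between +3.4 kcal/mol and +5.6 kcal/mol; without a class to go by, the estimate is the electronic reaction energy plus 4.5 kcal/mol, give or take 1.1 kcal/mol. That margin comes from the classes counted, most of them cycloadditions, and holds less often outside them. +4.0 kcal/mol is the median correction of 636 counted steps of this one class; four in five of them lie from +3.6 kcal/mol to +4.5 kcal/mol; this step lies under that range. To estimate the reaction energy with zero-point energy of a further step of this class, add 4.0 kcal/mol to its electronic reaction energy and allow 0.5 kcal/mol, that range's farthest reach from its median; such a margin covers the correction alone and says nothing of how accurate either reaction energy is. On this step, by the count of molecules alone, -28.0 kcal/mol plus 4.5 kcal/mol gives -23.5 kcal/mol, 1.0 kcal/mol from the computed -24.5 kcal/mol: inside the count's margin of 1.1 kcal/mol. With the class known, -28.0 kcal/mol plus 4.0 kcal/mol comes to -24.0 kcal/mol, which leaves 0.5 kcal/mol to the computed -24.5 kcal/mol, inside the class's margin of 0.5 kcal/mol; of the two the class's rule lands nearer; a step beyond the end of the class's range that lies nearer the median can still lie inside the class's margin, which is that range's longer side.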